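The bonds to be made and broken are marked by the atom labels in `N[CH:6]1[NH:8][CH2:7]CN[CH:2]1O>>N[CH-:6]/[NH+:8]=[CH:7]\CN[CH2:2]O`. What is called its class here: steps of two public data sets, computed anew, whose bonds form, break and change in order between the same elements and in the same pattern as this one's. C2-H7 has to be made; C2-C6 and C7-H7 have to be broken. That is one bond formed and two broken.

The starting material is a saturated six-membered ring holding two nitrogens, each with one hydrogen. C2 carries a hydroxyl group and one hydrogen, and its ring neighbours are C6 and the nitrogen that has no label. C6 carries an amino group and one hydrogen, and it is joined to N8. N8 is joined to C7, a methylene carbon, and H7 is one of the two hydrogens on C7. Beyond C7 stands a second methylene carbon, which leads to the unlabelled nitrogen and closes the ring back to C2. C2 and C6 are the two ring carbons that carry a substituent.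

H7 passes from C7 to C2, and at the saddle point the reacting atoms form a ring of five atoms: C2, C6, N8, C7 and H7.

The product `N[CH-:6]/[NH+:8]=[CH:7]\CN[CH2:2]O` is an open chain. C2 now bears two hydrogens beside its hydroxyl group and its unlabelled nitrogen. C7-N8 rises to a double bond, C7 has one hydrogen, and N8 bears a formal plus charge. C6, at the far end of the chain, bears the amino group, one hydrogen and a formal minus charge.

Barriers from the minimum at the reactant end of the path, in electronic energy, in the gas phase, on geometries optimised at B3LYP-D3(BJ)/def2-SVP. The barrier of this step: 78.3 kcal/mol at B3LYP/def2-SVP; 79.0 kcal/mol at B3LYP-D3(BJ)/def2-SVP; the move, +0.7 kcal/mol. Eight of ten of the 79 steps of its class computed alike show a move between -0.6 kcal/mol and +0.7 kcal/mol, with a median of -0.2 kcal/mol: this step lies at the upper edge of that span. Between B3LYP/def2-SVP and B3LYP-D3(BJ)/def2-SVP the class's median move is small, -0.2 kcal/mol: on a next step of this class computed alike it is the allowance that counts: 0.9 kcal/mol around the barrier at B3LYP/def2-SVP with the median added, as in eight of ten or more of these steps. On this step itself 78.3 kcal/mol with the median added gives 78.1 kcal/mol, 0.9 kcal/mol from the 79.0 kcal/mol at B3LYP-D3(BJ)/def2-SVP: within that allowance; without the median added the miss is 0.7 kcal/mol; this step is one of the 79 steps counted. On the same geometries the more reliable ωB97M-V/def2-TZVP gives this step a barrier of 90.3 kcal/mol.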